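What can be read off the drawings before any number is asked for? The imine `[CH2:6]=[N:8]C` carries a methyl group on N8, and its carbon C6 is a bare methylene end. In propene, `C=[CH:2][CH3:3]`, C2 is the middle carbon of the chain, double-bonded to an unlabelled methylene end and holding the single hydrogen H2. Next to it stands the methyl carbon C3, which holds H3. The products are `CNC` and `C=C=C`, and the labelled reaction is `C[N:8]=[CH2:6].C=[CH:2][CH3:3]>>C[NH:8][CH3:6].C=[C:2]=[CH2:3]`.

Which bonds must change? Two hydrogens pass from propene to the imine. C2-H2 breaks and C6-H2 forms. C3-H3 breaks and N8-H3 forms. C3-C2 rises to a double bond, and C6-N8 drops to a single bond. The reacting atoms C2, H2, C6, N8, H3 and C3 form a ring of six in the transition state.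

What would one expect from these drawings alone? The forecaster reasoned that a closed ring of six reacting atoms should let both hydrogens cross over a single saddle without an intermediate. It reasoned that making the cumulated diene costs a great deal, and that reducing the imine would repay only part of it. The forecaster concluded that the step should be uphill, so the saddle should be late. The forecaster thought the hydrogen on C2 is held tightly, so its old bond would have to stretch before C6 could take it. The loss of C2-H2 was therefore expected to register before C6-H2 gains strength. Strong bonds to break and an uphill course should, the forecaster argued, give a high barrier.

Before the path can be followed, two conventions have to be known. On the energies, the level is B3LYP-D3(BJ)/def2-SVP in the gas phase and the energies are given in electronic energy, unless something else is named; a barrier is counted from the complex of the two partners. On the bonds, charges are IAO charges and bond orders are Wiberg bond orders in the IAO basis.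

Where do the two hydrogens stand a little way into the stretch, and what has been paid there? The calculation gives that at 25% of the stretch of the path in which the bonds change the electronic energy at B3LYP-D3(BJ)/def2-SVP in the gas phase is 27.5 kcal/mol above the complex of the two partners, with C6-H2 at 1.71 Å (bond order 0.09), N8-H3 at 1.68 Å (0.10), C2-H2 at 1.09 Å (0.85), C3-H3 at 1.11 Å (0.84).

The next thing to know is where the top of the climb lies. According to the calculation, the transition state comes at 56% of the stretch of the path in which the bonds change. On that placement, the blind forecast that the transition state would be late does not hold: judged by how far the bond changes have come, the transition state is central.

How do the two transfers compare at that top? For the pair around H3, the calculation finds that C3-H3 and N8-H3 are about equally far along at the transition state. For the pair around H2, C2-H2 and C6-H2 are about equally far along at the transition state. Between the two new bonds, at the transition state, C6-H2 is less advanced than N8-H3.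

How high is the top? The calculation gives a barrier of 53.0 kcal/mol in electronic energy above the complex of the two partners at B3LYP-D3(BJ)/def2-SVP in the gas phase. On the same geometry the second level gives a barrier of 61.1 kcal/mol in electronic energy above the complex of the two partners at ωB97M-V/def2-TZVP//B3LYP-D3(BJ)/def2-SVP in the gas phase. On the height, the blind forecast of 55.0 kcal/mol for the barrier in electronic energy above the complex of the two partners at B3LYP-D3(BJ)/def2-SVP in the gas phase came out 2.0 kcal/mol too high, which counts as a hit.

What remains is the product end, where the question is which partner holds each hydrogen. The calculation gives that at 97% of the stretch of the path in which the bonds change the electronic energy at B3LYP-D3(BJ)/def2-SVP in the gas phase is 33.3 kcal/mol above the complex of the two partners, with C6-H2 at 1.12 Å (bond order 0.88), N8-H3 at 1.01 Å (0.87), C2-H2 at 1.86 Å (0.06), C3-H3 at 1.93 Å (0.05).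

Is there any pause between the two ends? On the shape of the path, the blind forecast that the path would run in one stage holds: the path has a single stage.

And the sequence around H2? On that, the forecast that C2-H2 would change before C6-H2 along the path stays open: the calculation does not settle it.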